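`CC[C:5](C(=O)OC)=[N+:7]=[N-:8].FC(F)(F)[C:3]#[CH:6]`

Two bonds to make, C5-C6 and N8-C3, and none to break outright, in this reaction: `CC[C:5](C(=O)OC)=[N+:7]=[N-:8].FC(F)(F)[C:3]#[CH:6]>>CC[C@:5]1(C(=O)OC)[N:7]=[N:8][C:3](C(F)(F)F)=[CH:6]1`. The step drawn here, read from left to right, is a 1,3-dipolar cycloaddition of a diazo compound to an alkyne.

One reactant, `CC[C:5](=[N+:7]=[N-:8])C(=O)OC`, is a diazo ester. C5 is the diazo carbon. It carries an ethyl group and a methyl ester group, has no hydrogen, and is doubly bonded to N7. N7 bears the formal positive charge, and N8, the terminal nitrogen, bears the formal negative charge. The other reactant, `[CH:6]#[C:3]C(F)(F)F`, is a terminal alkyne. C3 and C6 share the triple bond; C3 carries the trifluoromethyl group and C6 carries the alkyne hydrogen.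

Now the pairing as drawn. C5, the carbon of the diazo unit, bonds to C6, the alkyne carbon with the hydrogen. N8, at the other end of the diazo unit, bonds to C3, the alkyne carbon with the trifluoromethyl group. Each reactant therefore joins the other through both of its ends. C5-N7 drops to a single bond, and C6-C3 drops to a double bond. N7-N8 is drawn as a double bond on both sides of the arrow.

The product, `CC[C@@:5]1(C(=O)OC)[CH:6]=[C:3](C(F)(F)F)[N:8]=[N:7]1`, has a new ring of five atoms: C5, C6, C3, N8 and N7. Its formal charges are gone. C5 is now a stereocentre, drawn as one enantiomer, with the ethyl group, the ester group, N7 and C6 on it. C3 now bears N8 beside its trifluoromethyl group, and C6 keeps its hydrogen.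

Barriers from the separated molecules, in electronic energy, in the gas phase, on geometries optimised at B3LYP-D3(BJ)/def2-SVP. The barrier of this step: 9.4 kcal/mol at B3LYP-D3(BJ)/def2-SVP; 12.3 kcal/mol at B3LYP-D3(BJ)/def2-TZVP; the move, +2.9 kcal/mol. That move has a median of +2.8 kcal/mol in its class (226 steps computed alike) and runs from +1.8 kcal/mol to +4.6 kcal/mol in eight of ten: this step lies inside that span. A next step of this class computed alike: its barrier at B3LYP-D3(BJ)/def2-SVP plus the class's median, give or take 1.8 kcal/mol, is what to expect at B3LYP-D3(BJ)/def2-TZVP: it held in eight of ten or more of these steps. For this step too the sum came within the allowance: 12.2 kcal/mol, 0.1 kcal/mol from its barrier at B3LYP-D3(BJ)/def2-TZVP.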